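`CO[C:7]1=[C:8](OC)[C@H:9](COC(C)=O)[C:4]1=O`

How high is the barrier for opening this four-membered ring, and how much does that number differ from one level of theory to another?

That is a good question, and the place to begin is the drawing. The ring has four carbons. C7 and C8 share the ring double bond, and each of them carries a methoxy group. C4 is the carbonyl carbon, bonded to C7 on one side and to C9 on the other. C9 carries one hydrogen and an acetoxymethyl group, which is a methylene joined through oxygen to an acetyl group.

Here is the step as drawn: `CO[C:7]1=[C:8](OC)[C@H:9](COC(C)=O)[C:4]1=O>>CO[C:7](/[C:8](OC)=[CH:9]/COC(C)=O)=[C:4]=O`.

Reading across, C4-C9 breaks, C4-C7 rises to a double bond, C8-C9 rises to a double bond, and C7-C8 drops to a single bond. On the right the ring is gone, and C4 is doubly bonded to both C7 and its oxygen. As drawn, from left to right, this step is an electrocyclic ring opening of a cyclobutenone to a vinylketene.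

The saddle point and the minima on both sides were optimised at B3LYP-D3(BJ)/def2-SVP, and each other level you meet here is a single point on those geometries. Three questions are now open. How high is the barrier at the level of the optimisation? What do the other levels give for the same structures? What happens to the reaction energy?

One convention comes first: energies are given in electronic energy at B3LYP-D3(BJ)/def2-SVP in the gas phase, unless something else is named, and a barrier is counted from the reactant at its lowest located minimum. For the geometry's own level, the calculation gives a barrier of 25.5 kcal/mol in electronic energy above the reactant at its lowest located minimum at B3LYP-D3(BJ)/def2-SVP in the gas phase. The first single point yields a barrier of 32.0 kcal/mol in electronic energy above the reactant at its lowest located minimum at ωB97X-D/def2-SVP//B3LYP-D3(BJ)/def2-SVP in the gas phase. The second single point brings a barrier of 30.4 kcal/mol in electronic energy above the reactant at its lowest located minimum at ωB97X-D/6-311+G(d,p)//B3LYP-D3(BJ)/def2-SVP in the gas phase.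

Now the reaction energies, with the levels in the same order. The optimised minima give a reaction energy in electronic energy between the separate, relaxed molecules of the two sides at B3LYP-D3(BJ)/def2-SVP in the gas phase that comes to 16.1 kcal/mol. The first single point yields a reaction energy in electronic energy between the separate, relaxed molecules of the two sides at ωB97X-D/def2-SVP//B3LYP-D3(BJ)/def2-SVP in the gas phase that comes to 20.9 kcal/mol. The second single point brings a reaction energy in electronic energy between the separate, relaxed molecules of the two sides at ωB97X-D/6-311+G(d,p)//B3LYP-D3(BJ)/def2-SVP in the gas phase that comes to 18.6 kcal/mol.

How large is the difference between each single-point barrier and the barrier at the geometry's own level? Take the levels in the same order once more. In electronic energy in the gas phase, the change from B3LYP-D3(BJ)/def2-SVP to ωB97X-D/def2-SVP//B3LYP-D3(BJ)/def2-SVP raises the barrier, counted from the reactant at its lowest located minimum, by 6.5 kcal/mol. For the second single point, in electronic energy in the gas phase, the change from B3LYP-D3(BJ)/def2-SVP to ωB97X-D/6-311+G(d,p)//B3LYP-D3(BJ)/def2-SVP raises the barrier, counted from the reactant at its lowest located minimum, by 4.9 kcal/mol.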